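The reactant end of the path holds the two partners of the reaction `FC(F)[C:6](C(F)F)=[O+:9][O-:4].Fc1ccccc1C[OH:2]>>Fc1ccccc1C[O:2][C:6](C(F)F)(C(F)F)[O:9][OH:4]`.

The step drawn here, read from left to right, is an addition of the O-H bond of a single water or alcohol molecule across a carbonyl oxide, computed in the gas phase.

In the carbonyl oxide `FC(F)[C:6](C(F)F)=[O+:9][O-:4]`, C6 carries two difluoromethyl groups and a double bond to O9; O9 bears the formal positive charge and is joined to the terminal O4, which bears the formal negative charge. The alcohol `Fc1ccccc1C[OH:2]` holds H2 on O2, and O2 is joined to the methylene carbon of a benzyl group with a fluorine atom on the ring. The fluorine atom and the two difluoromethyl groups are drawn alike on both sides of the arrow, and none of their bonds changes. The reacting atoms of the alcohol are O2 and H2; those of the carbonyl oxide are C6 and O4, the two ends of the three-atom chain through O9.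

The product `Fc1ccccc1C[O:2][C:6](C(F)F)(C(F)F)[O:9][OH:4]` shows what has to happen. O2 is bonded to C6 there, H2 has passed from O2 to O4, and C6 carries four single bonds. The product thus holds an oxygen chain in which C6 bears O9, O9 bears O4, and O4 bears the former H2. Two bonds form, C6-O2 and O4-H2, and one breaks, O2-H2. C6-O9 drops to a single bond, and the formal charges on O9 and O4 are gone.

What follows is electronic energy at B3LYP-D3(BJ)/def2-SVP in the gas phase, with each barrier counted from the complex of the two partners, wherever nothing else is named. The bond orders are of Wiberg's kind, in the IAO basis.

The atoms to look at along the path are C6 and O2, and with them O4 and H2. Once 25% of the stretch of the path in which the bonds change lies behind, the electronic energy at B3LYP-D3(BJ)/def2-SVP in the gas phase has come to 5.7 kcal/mol above the complex of the two partners; C6-O2 measures 2.14 Å (bond order 0.21), O4-H2 measures 1.63 Å (0.18), O2-H2 measures 1.01 Å (0.70).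

Where does the transition state lie? The transition state lies at 39% of the stretch of the path in which the bonds change.

How high does that saddle point stand? The calculation gives a barrier of 6.4 kcal/mol at B3LYP-D3(BJ)/def2-SVP in the gas phase, in electronic energy, above the complex of the two partners. Beside it stands a barrier of 6.0 kcal/mol at ωB97M-V/def2-TZVP//B3LYP-D3(BJ)/def2-SVP in the gas phase, in electronic energy, above the complex of the two partners.

And how far have the bonds changed at that saddle point? The three forming and breaking bonds have made 27% of their change in bond order at the transition state, on average: by that measure (under 40% early, over 60% late) it is early; where it lies on the way, in per cent of the stretch, is another measure. Along the path the bonds change in one stage.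

The bond to look at next is O2-H2, and with it C6-O2. Once 75% of the stretch of the path in which the bonds change lies behind, the electronic energy at B3LYP-D3(BJ)/def2-SVP in the gas phase has come to 13.2 kcal/mol below the complex of the two partners; C6-O2 measures 1.66 Å (bond order 0.78), O4-H2 measures 1.00 Å (0.73), O2-H2 measures 1.60 Å (0.14). From the point at 75% of that stretch the energy has 26.5 kcal/mol yet to fall to the minimum at the product end of the path. In the calculation the step has a reaction energy of -39.7 kcal/mol at B3LYP-D3(BJ)/def2-SVP in the gas phase, in electronic energy, between the minima at the two ends of the path.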